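How far along its path does the saddle point of the step `C[C:4]1=[C:7](c2ccccc2F)[CH2:10][CH:6]=[CH:2][CH2:5]1>>C[c:4]1[c:7](-c2ccccc2F)[cH:10][cH:6][cH:2][cH:5]1.[H][H]` lie, and where does that place it among the steps of its class?

The bond to be made is H10-H5, and the bonds to be broken are H10-C10 and C5-H5. As drawn, from left to right, this step is a loss of dihydrogen from a cyclohexa-1,4-diene to an arene.

The reactant is one six-membered carbon ring with two ring double bonds, a methyl group and an aryl group. The products are the arene, in which that ring carries the same two groups, and dihydrogen.

C10 and C5 are the two ring methylene carbons of the reactant. Each carries two hydrogens and gives up one of them: C10 gives H10 and C5 gives H5. These two hydrogen atoms leave as one molecule, joined by the new H10-H5 bond, and the remaining hydrogen on each of these carbons stays in the product as a ring hydrogen. C10 and C5 are linked through C6 and C2 on one side of the ring and through C7 and C4 on the other.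

The ring bonds change in the same step. C7-C4 and C2-C6 are the two double bonds as drawn, and in the product they are bonds of the arene ring. C10-C7, C10-C6, C4-C5 and C5-C2 are drawn single in the reactant and gain double-bond character in the arene. No bond to the methyl group, the aryl group or the fluorine atom changes in this step.

C10 and C5 bear no substituent of their own: each is bonded to two ring carbons and two hydrogens. The groups stand on the neighbouring ring carbons. C7, the neighbour of C10, carries the aryl group, a phenyl ring with a fluorine atom on the carbon next to its point of attachment. C4, the neighbour of C5, carries the methyl group. C7 and C4 are bonded to each other, so the two groups stand on adjacent ring carbons, and they stay there in the product, where the two rings are joined by a single bond. C6 and C2, the other neighbours of C10 and C5, carry one hydrogen each. In the product, C10, C6, C2 and C5 each carry one hydrogen.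

Energies are electronic, at B3LYP-D3(BJ)/def2-SVP in the gas phase, counted from the minimum at the reactant end of the path; how far a bond has come means the share made of its change in Wiberg bond order between the path's two ends. The step has a barrier of 45.7 kcal/mol and a reaction energy of -1.9 kcal/mol. At the saddle point H10-H5 measures 1.02 Å (bond order 0.43), H10-C10 measures 1.50 Å (bond order 0.46) and C5-H5 measures 1.51 Å (bond order 0.45). At the saddle point the three forming and breaking bonds have come 48% of their way on the mean; its class, 45 steps computed alike, has a median of 47%, with eight of ten from 46% to 48%: this step lies at the upper edge of that span, within a point of its end. Cut in two at their median reaction energy, -3.4 kcal/mol, these steps part so: the more downhill half has its saddle points at a median of 46%, the other half at 48%: in this class the bonds have come less far at the saddle points of the more downhill steps; this step is of the less downhill half. Three classes computed alike, in the order of their median reaction energies, each with that median and with the median of how far the bonds have come at its saddle points: a 1,3-dipolar cycloaddition of a nitrile imine to an alkyne, 149 steps: -107.9 kcal/mol, 15%; a [3,3]-sigmatropic rearrangement of an allylic cyanate or thiocyanate to an isocyanate or isothiocyanate, 162 steps: -29.8 kcal/mol, 38%; this step's class, 45 steps: -3.4 kcal/mol, 47%. Within one point of the median of this step's class: there lie eight of ten or more of its steps, and so much a next step of the class has to allow for; less far the more downhill that next step is.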